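How do I get from this step's structures to its barrier, and what margin do I keep on a further step?

Start with the drawing, and look at what sits on the reacting atoms: `C/[N+:7]([CH2-:8])=[CH:4]/[C:2](C)=O.C[CH:6]=[CH2:9]>>C[N:7]1[CH2:8][C@@H:6](C)[CH2:9][C@@H:4]1[C:2](C)=O`. As drawn, from left to right, this step is a 1,3-dipolar cycloaddition of an azomethine ylide to an alkene.

The dipole is `C/[N+:7]([CH2-:8])=[CH:4]/[C:2](C)=O`. Its middle atom N7 carries a methyl group and a formal positive charge. One end of the dipole, C8, is a methylene end with a formal negative charge, joined to N7 by a single bond. The other end, C4, is tied to N7 by a double bond and bears one hydrogen and an acetyl group, attached through its carbonyl carbon C2. The alkene is `C[CH:6]=[CH2:9]`: C6 bears a methyl group and one hydrogen, and C9 is its methylene end. Two bonds form, C4-C9 and C8-C6. C9-C6 drops to a single bond, and the double bond between N7 and C4 becomes a single bond as well. In `C[N:7]1[CH2:8][C@@H:6](C)[CH2:9][C@@H:4]1[C:2](C)=O` a five-membered ring is new, closed by those two bonds; its nitrogen N7 carries no formal charge, and C4 and C6 are stereocentres as drawn.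

The two barriers are taken from the separated molecules; one level serves throughout, B3LYP-D3(BJ)/def2-SVP, for geometries and harmonic frequencies too; free energies are for ideal gases at 1 atm each, 298.15 K; in this class two molecules meet at the saddle point. The transition state computed for this step is the endo one; the exo one lies lower in energy. Zero-point energy, thermal enthalpy and entropy all change on the way up; the first two changes, and minus the temperature times the third, make the electronic barrier a free energy of activation. The correction of +14.1 kcal/mol carries this step's electronic barrier, 3.5 kcal/mol, to the barrier in free energy, 17.6 kcal/mol. Two molecules become one unit at the saddle point, so free motion turns into vibration: the entropy term alone comes to +13.2 kcal/mol. Among 170 steps of this class the correction runs from +13.3 kcal/mol to +15.2 kcal/mol in four cases of five, with +14.3 kcal/mol as its median; the step told here lies inside that range. The rule to carry over: electronic barrier plus 14.3 kcal/mol gives the barrier in free energy, within 1.0 kcal/mol for at least four in five counted steps. On this step the rule predicts 17.8 kcal/mol, the calculation finds 17.6 kcal/mol, 0.2 kcal/mol away, inside the margin.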